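I start with the drawing: `Fc1c(F)c(F)c(/[N:7]=[CH:3]/[CH:1]=[CH:4]\[CH3:5])c(F)c1F>>Fc1c(F)c(F)c([NH:7]/[CH:3]=[CH:1]\[CH:4]=[CH2:5])c(F)c1F`. The pentafluorophenyl ring sits on N7. N7 is double-bonded to C3, and C3 carries C1. C1 is double-bonded to C4. C4 carries the methyl carbon C5, and H5 is one of its hydrogens. On the right, the former H5 sits on N7 and C5 is a terminal methylene end. So H5-C5 breaks and H5-N7 forms. The chain has to reorganise as well. C3-N7 drops to a single bond. C1-C3 rises to a double bond. C4-C1 drops to a single bond. C5-C4 rises to a double bond.

As drawn, from left to right, this step is a [1,5] sigmatropic shift of hydrogen from a methyl group, cis to the imine carbon and facing the lone pair of nitrogen, to the nitrogen of a 1-azadiene, giving a dienamine.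

What should this cost? The forecaster reasoned that the cis arrangement would bring C5 close to the nitrogen lone pair with no prior isomerization. It thought that a shift across an all-carbon chain would be costly. The forecaster argued that nitrogen should lower that cost, since its lone pair would help accept the hydrogen. It reasoned that the new nitrogen-hydrogen bond would be comparable in strength to the carbon-hydrogen bond being lost. The methyl hydrogen should also be somewhat activated by the developing allylic system.

And the end of the step? The forecaster thought the product would trade a strong conjugated imine double bond for a carbon-carbon double bond and a nitrogen-hydrogen bond. It expected the nitrogen lone pair to delocalize into the diene and the ring. It judged that the fluorinated ring should partly compensate for the lost imine stabilization. The forecaster concluded that the imine should be the more stable tautomer; it reasoned that the product should lie above the reactant.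

Now I need a number. The setting, unless another is named: electronic energy, ωB97M-V/def2-TZVP//B3LYP-D3(BJ)/def2-SVP, the gas phase, with a barrier measured from the reactant at its lowest located minimum.

The calculation gives a barrier that comes to 28.7 kcal/mol in electronic energy above the reactant at its lowest located minimum at ωB97M-V/def2-TZVP//B3LYP-D3(BJ)/def2-SVP in the gas phase. The blind forecast of 29.0 kcal/mol for the barrier in electronic energy above the reactant at its lowest located minimum at ωB97M-V/def2-TZVP//B3LYP-D3(BJ)/def2-SVP in the gas phase turned out 0.3 kcal/mol too high, which counts as a hit.

I go through the kinds of energy one at a time. With zero-point energy included, I get a barrier that comes to 26.0 kcal/mol in electronic energy with zero-point energy above the reactant at its lowest located minimum at ωB97M-V/def2-TZVP//B3LYP-D3(BJ)/def2-SVP in the gas phase. Enthalpy is the next kind, and the step shows a barrier that comes to 25.3 kcal/mol in enthalpy above the reactant at its lowest located minimum at ωB97M-V/def2-TZVP//B3LYP-D3(BJ)/def2-SVP in the gas phase. Free energy with every mode harmonic yields a barrier that comes to 27.1 kcal/mol in free energy (harmonic, 1 atm) above the reactant at its lowest located minimum at ωB97M-V/def2-TZVP//B3LYP-D3(BJ)/def2-SVP in the gas phase. Then the low modes get their own treatment, and I read a barrier that comes to 26.9 kcal/mol in free energy (low modes after Grimme, 1 atm) above the reactant at its lowest located minimum at ωB97M-V/def2-TZVP//B3LYP-D3(BJ)/def2-SVP in the gas phase.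

One choice remains. A standard state is the reference concentration for which a free energy is quoted, a fixed pressure for a gas and a fixed molarity for a dissolved species. On the molar footing, the harmonic treatment yields a barrier that comes to 27.1 kcal/mol in free energy (harmonic, 1 M) above the reactant at its lowest located minimum at ωB97M-V/def2-TZVP//B3LYP-D3(BJ)/def2-SVP in the gas phase. The low-mode treatment yields a barrier that comes to 26.9 kcal/mol in free energy (low modes after Grimme, 1 M) above the reactant at its lowest located minimum at ωB97M-V/def2-TZVP//B3LYP-D3(BJ)/def2-SVP in the gas phase.

Where does the step lead? The path ends with a reaction energy of 2.0 kcal/mol in electronic energy between the minima at the two ends of the path at ωB97M-V/def2-TZVP//B3LYP-D3(BJ)/def2-SVP in the gas phase. The geometry level has a reaction energy of 0.8 kcal/mol in electronic energy between the minima at the two ends of the path at B3LYP-D3(BJ)/def2-SVP in the gas phase. I also note a reaction energy of 1.2 kcal/mol in electronic energy between the reactant and the product, each at its lowest located minimum at ωB97M-V/def2-TZVP//B3LYP-D3(BJ)/def2-SVP in the gas phase. The blind forecast of 4.0 kcal/mol for the reaction energy in electronic energy between the reactant and the product, each at its lowest located minimum at ωB97M-V/def2-TZVP//B3LYP-D3(BJ)/def2-SVP in the gas phase turned out 2.8 kcal/mol too high.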